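The bonds that have to be made and broken can be read from `N[C:2]1([OH:9])N[CH:7]1O.C[CH:8]=[CH2:6]>>C[CH:8]([CH3:6])[CH:7](O)N[C:2](N)=[O:9]`: C6-H9 and C7-C8 form, O9-H9 and C7-C2 break. What is called its class here: steps of two public data sets, computed anew, whose bonds form, break and change in order between the same elements and in the same pattern as this one's. One reactant, `N[C:2]1([OH:9])N[CH:7]1O`, is a three-membered ring of C2, C7 and one nitrogen atom. Besides its two ring bonds, C2 carries an amino group and the hydroxyl group O9-H9; C7 carries another hydroxyl group and one hydrogen. C2 is therefore bonded to three heteroatoms, the ring nitrogen, the amino nitrogen and O9, and C7 to two, the ring nitrogen and a hydroxyl oxygen. The other reactant, `[CH2:6]=[CH:8]C`, is propene: C8 is the alkene carbon with the methyl group and one hydrogen, and C6 is the methylene end. No species in the equation carries a formal charge. H9 passes from O9 to C6, and C7 bonds to C8, the alkene carbon that bears the methyl group. C7-C2 is a bond of the three-membered ring, and the nitrogen stays bonded to both C2 and C7, which leaves an open chain in place of the ring. In the same step C2-O9 rises to a double bond and C8-C6 drops to a single bond. At the saddle point the reacting atoms form a ring of six atoms: O9, H9, C6, C8, C7 and C2. In the product, `C[CH:8]([CH3:6])[CH:7](O)N[C:2](N)=[O:9]`, C6 is a methyl group and C8 bears two methyl groups, C7 and one hydrogen; C7 keeps its hydroxyl group and its hydrogen and is attached through the nitrogen to a urea unit, whose carbonyl carbon is C2. Electronic energies in the gas phase, barriers from the separated molecules; both levels on geometries from B3LYP-D3(BJ)/def2-SVP. The barrier of this step: 36.4 kcal/mol at B3LYP/def2-SVP; 29.6 kcal/mol at B3LYP-D3(BJ)/def2-SVP; the move, -6.8 kcal/mol. Over 68 steps of the class, computed alike, that change has a median of -6.6 kcal/mol; its middle eight tenths run from -8.1 kcal/mol to -5.6 kcal/mol: this step lies inside that span. The barrier at B3LYP/def2-SVP with the class's median added came within 1.5 kcal/mol of the barrier at B3LYP-D3(BJ)/def2-SVP in eight of ten or more of these steps: allow for as much on a next step of the class. On this step itself 36.4 kcal/mol with the median added gives 29.8 kcal/mol, 0.2 kcal/mol from the 29.6 kcal/mol at B3LYP-D3(BJ)/def2-SVP: within that allowance; taken as it is, the barrier at B3LYP/def2-SVP misses that at B3LYP-D3(BJ)/def2-SVP by 6.8 kcal/mol; this step is one of the 68 steps counted.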